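How do I read the step `c1ccc([C:7]#[N+:3][CH2-:9])cc1.C[C:6]#[C:1]c1ncco1>>C[C:6]1=[C:1](c2ncco2)[C:7](c2ccccc2)=[N:3][CH2:9]1`: which bonds have to change, and how far does its barrier depend on the kind of calculation?

The bonds to be made are C7-C1 and C9-C6, and each joins an end of one molecule to an end of the other. As drawn, from left to right, this step is a 1,3-dipolar cycloaddition of a nitrile ylide to an alkyne. Look at the nitrile ylide, `[CH2-:9][N+:3]#[C:7]c1ccccc1`, as a chain of three heavy atoms: C7, N3 and C9. C7 bears a phenyl ring and is triply bonded to N3, which carries the formal positive charge. N3 is singly bonded to C9, a methylene end with the formal negative charge. The alkyne, `C[C:6]#[C:1]c1ncco1`, has its triple bond between C6 and C1. C6 bears a methyl group. C1 bears an oxazole ring, a five-membered ring with one oxygen and one nitrogen, attached through the carbon that stands between those two heteroatoms. Closing the two new bonds gives `C[C:6]1=[C:1](c2ncco2)[C:7](c2ccccc2)=[N:3][CH2:9]1`, a neutral five-membered ring of C7, C1, C6, C9 and N3. In it C1-C6 is a double bond, C7 carries a double bond to N3 beside its phenyl ring, and C9 is a ring methylene between N3 and C6.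

Gas phase, electronic energies, barriers from the complex of the two partners; the geometries come from B3LYP-D3(BJ)/def2-SVP. At B3LYP/def2-SVP this step's barrier is 10.9 kcal/mol, at B3LYP-D3(BJ)/def2-SVP 11.4 kcal/mol: a move by +0.5 kcal/mol. The 61 steps of its class computed alike show -1.7 kcal/mol in the median for that change, eight of ten between -2.8 kcal/mol and +0.2 kcal/mol: this step lies over the upper end of that span. The steps scatter around the class's median move, -1.7 kcal/mol, by more than its size, so mind the allowance first; on a next step computed alike the B3LYP/def2-SVP barrier and the class's median together estimate the barrier that B3LYP-D3(BJ)/def2-SVP would give, allowance 1.9 kcal/mol: in eight of ten cases or more a counted step stayed within the allowance. Two distances for this step: 0.5 kcal/mol between its barriers at B3LYP/def2-SVP and at B3LYP-D3(BJ)/def2-SVP as they stand, 2.2 kcal/mol once the median is added (9.2 kcal/mol): the latter is outside the allowance; for this one step adding the median widens the miss. This step belongs to the 61 steps counted.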